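`F[C:4]([CH:2]=[CH2:8])=[CH2:3].COC(=O)[C:6](F)=[CH2:7]`

Every member of this series pairs the same diene, `[CH2:8]=[CH:2][C:4](=[CH2:3])F`, with a dienophile built on one plan. In the diene, C3 and C8 are methylene ends, C4 bears the fluorine atom and C2 bears a hydrogen atom. C2 and C4 are joined by the single bond between the two double bonds. The fluorine atom stands on an internal carbon, and neither methylene end bears a substituent. In the dienophile, C7 is a methylene end with two hydrogen atoms, and C6 bears no hydrogen: it carries the ester group together with the group that varies. The fluoro member has the dienophile `[CH2:7]=[C:6](F)C(=O)OC`, the chloro member `[CH2:7]=[C:6](Cl)C(=O)OC`, the hydroxymethyl member `[CH2:7]=[C:6](CO)C(=O)OC` and the bromo member `[CH2:7]=[C:6](Br)C(=O)OC`. As drawn, the members fall into two groups. In the fluoro, chloro and bromo members a halogen atom is bonded directly to C6. In the hydroxymethyl member a methylene carbon stands there, and that carbon carries the hydroxyl group. In every member the varied group sits on a reacting atom and shares that atom with the ester group.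

Two bonds form, C8-C6 and C3-C7, and the reacting atoms make a ring of six atoms at the transition state. C6-C7, C8-C2 and C4-C3 each drop to a single bond, and C2-C4 rises to a double bond. The product is a six-membered ring in which C6 carries both the ester group and the varied group, while C4 carries the fluorine atom. C4 and C6 stand opposite each other in that ring. For the fluoro member the whole change is `F[C:4]([CH:2]=[CH2:8])=[CH2:3].COC(=O)[C:6](F)=[CH2:7]>>COC(=O)[C@:6]1(F)[CH2:8][CH:2]=[C:4](F)[CH2:3][CH2:7]1`, with the product `COC(=O)[C@:6]1(F)[CH2:8][CH:2]=[C:4](F)[CH2:3][CH2:7]1`. The other three members exchange the fluorine atom on C6 for chlorine, a hydroxymethyl group or bromine.

The forecaster reasoned that the group on C6 would alone set the order of the barriers. The forecaster expected that a partial charge would develop on C6 right next to that group. A group that withdraws electrons inductively should lower the acceptor orbital of the alkene and should also stabilize that charge. Such a group would thereby lower the barrier. Halogens were expected to do both. The forecaster thought that the heavier halogens would stabilize the charge better because their polarizable lone pairs would delocalize onto C6, but that reason is mistaken: a charge that electron withdrawal stabilizes is negative, and lone-pair donation would destabilize it. Fluorine was thought to donate its tightly held lone pair into the alkene and to pay back part of its inductive advantage. That donation should place fluorine above chlorine and bromine. The forecaster judged that bromine would give the most stabilization through its polarizability, with chlorine close behind. The hydroxymethyl group was expected to act as a weak donor of the alkyl type; it would neither lower the acceptor orbital nor stabilize the charge at C6. The forecaster expected that the barriers would rise in the order bromo, chloro, fluoro, hydroxymethyl.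

What follows is electronic energy at ωB97M-V/def2-TZVP on geometries from B3LYP-D3(BJ)/def2-SVP in the gas phase wherever nothing else is named, with each barrier counted from the separated molecules. Concerning the four barriers, the blind forecast that the barriers would rise in the order the bromo member, the chloro member, the fluoro member and the hydroxymethyl member does not hold: in rising order of the barrier in electronic energy above the separated molecules at ωB97M-V/def2-TZVP//B3LYP-D3(BJ)/def2-SVP in the gas phase: the bromo member, 18.1 kcal/mol, and the chloro member, 18.5 kcal/mol, and the hydroxymethyl member, 18.9 kcal/mol, about the same; the fluoro member, 20.1 kcal/mol. Those four values span a range of 2.0 kcal/mol between the lowest and the highest value of the barrier in electronic energy above the separated molecules at ωB97M-V/def2-TZVP//B3LYP-D3(BJ)/def2-SVP in the gas phase in the series.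

Which reaction energy belongs to each dienophile? The calculation arrives at a reaction energy of -49.2 kcal/mol in electronic energy between the separate, relaxed molecules of the two sides at ωB97M-V/def2-TZVP//B3LYP-D3(BJ)/def2-SVP in the gas phase for the fluoro member. Next comes a reaction energy of -49.8 kcal/mol in electronic energy between the separate, relaxed molecules of the two sides at ωB97M-V/def2-TZVP//B3LYP-D3(BJ)/def2-SVP in the gas phase for the chloro member. Beside these stands a reaction energy of -47.6 kcal/mol in electronic energy between the separate, relaxed molecules of the two sides at ωB97M-V/def2-TZVP//B3LYP-D3(BJ)/def2-SVP in the gas phase for the hydroxymethyl member. The remaining member has a reaction energy of -50.6 kcal/mol in electronic energy between the separate, relaxed molecules of the two sides at ωB97M-V/def2-TZVP//B3LYP-D3(BJ)/def2-SVP in the gas phase for the bromo member.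

The remaining quantities belong to the transition state itself, and for them by bond order is meant the Wiberg bond order in the IAO basis, by charge the IAO charge, at B3LYP-D3(BJ)/def2-SVP. The transition state is early in all four members. How far has each new bond come there? C8-C6 has covered 25% of the way to its product bond order at the transition state of the fluoro member, and C3-C7 has covered 44% of the way to its product bond order. C8-C6 has covered 22% of the way to its product bond order at the transition state of the chloro member, and C3-C7 has covered 47% of the way to its product bond order. C8-C6 has covered 24% of the way to its product bond order at the transition state of the hydroxymethyl member, and C3-C7 has covered 43% of the way to its product bond order. C8-C6 has covered 22% of the way to its product bond order at the transition state of the bromo member, and C3-C7 has covered 48% of the way to its product bond order. Turning to geometry, in rising order of the length of C3-C7 at the transition state: the bromo member, 2.04 Å, and the chloro member, 2.04 Å, about the same; the fluoro member, 2.10 Å, and the hydroxymethyl member, 2.10 Å, about the same.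

What do the two methylene ends of the diene carry at this point? The calculation assigns -0.25 e on C8 at the transition state of the fluoro member and -0.29 e on C3. It also gives -0.24 e on C8 at the transition state of the chloro member and -0.29 e on C3. Beside them stand -0.25 e on C8 at the transition state of the hydroxymethyl member and -0.29 e on C3. A fourth pair is -0.24 e on C8 at the transition state of the bromo member and -0.29 e on C3. What does the atom that bears the varied group carry? On that atom of the dienophile, in rising order of the charge on C6 at the transition state: the bromo member, -0.15 e; the chloro member, -0.09 e, and the hydroxymethyl member, -0.09 e, about the same; the fluoro member, 0.21 e. At the methylene end of the dienophile, in rising order of the charge on C7 at the transition state: the fluoro member, -0.28 e; the chloro member, -0.24 e, and the bromo member, -0.23 e, and the hydroxymethyl member, -0.23 e, about the same.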